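The 2-methoxyphenyl member: `[F:6][C:9][F:7].COc1ccccc1C(C)(C)[C:5]#[CH:4]>>COc1ccccc1C(C)(C)[C:5]1=[CH:4][C:9]1([F:6])[F:7]`

The 3-chlorophenyl member: `[F:6][C:9][F:7].CC(C)(c1cccc(Cl)c1)[C:5]#[CH:4]>>CC(C)(c1cccc(Cl)c1)[C:5]1=[CH:4][C:9]1([F:6])[F:7]`

Taken from left to right as drawn, each of the two reactions is an addition of a singlet carbene to an alkyne (a cyclopropene forms).

One group is swapped between these two drawings: the substituent on the benzene ring of the alkyne. The 2-methoxyphenyl member has a methoxy group on the ring carbon ortho to the side chain, and the 3-chlorophenyl member has a chlorine atom on a ring carbon meta to it. The left-hand side of each reaction holds two molecules. One is difluorocarbene, whose C9 carries F6 and F7. The other is a terminal alkyne: C4 bears the hydrogen, and C5 bears a carbon with two methyl groups and the aryl ring. The right-hand side of each reaction holds one molecule, built on a three-membered ring of C4, C5 and C9. Two bonds are new, C9-C4 and C9-C5, and no bond is gone: C4-C5, triple on the left, is double on the right. The swapped group sits on none of C4, C5 and C9, and on no atom next to one of them. Counting from C5, the methoxy oxygen stands four bonds away and the chlorine five, on the left-hand side and the right-hand side alike.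

The four numbers rest on the structures optimised at B3LYP-D3(BJ)/def2-SVP; either member's reaction energy is a difference between the separate, relaxed molecules of the two sides: right-hand side less left-hand side; which member has the lower, that is the more negative, reaction energy is said only for differences above 1.0 kcal/mol; gas phase and electronic energy are common to the four reaction energies. The 2-methoxyphenyl member's reaction energy at B3LYP-D3(BJ)/def2-SVP amounts to -60.1 kcal/mol, the 3-chlorophenyl member's to -57.7 kcal/mol; the 2-methoxyphenyl member's reaction energy is the lower of the two, by 2.4 kcal/mol. At B3LYP-D3(BJ)/def2-TZVP the reaction energy of the 2-methoxyphenyl member is -51.3 kcal/mol and that of the 3-chlorophenyl member -50.1 kcal/mol, so that the 2-methoxyphenyl member lies 1.2 kcal/mol lower. The difference, the 3-chlorophenyl member's reaction energy less the 2-methoxyphenyl member's, is itself a reaction energy: that of a formal exchange, the 3-chlorophenyl member's reaction run forwards and the 2-methoxyphenyl member's run backwards. On going from B3LYP-D3(BJ)/def2-SVP to B3LYP-D3(BJ)/def2-TZVP the reaction energy of the 2-methoxyphenyl member shifts by +8.8 kcal/mol, the one of the 3-chlorophenyl member by +7.6 kcal/mol; with its sign, the difference is +2.4 kcal/mol before and +1.2 kcal/mol after the change, 1.2 kcal/mol apart. From 147 reactions of this class 249 pairs were formed and counted: 0.4 kcal/mol is the median size of a difference's change, 8.6 kcal/mol that of a reaction energy's shift; in eight pairs out of ten the change is 1.0 kcal/mol or less; ranking is possible at B3LYP-D3(BJ)/def2-SVP for 101 pairs: at B3LYP-D3(BJ)/def2-TZVP the ranking comes out the same in 60, opposite in none, too close to call in 41; the pairs counted for the class include this pair. In the case of one more pair from this class, the difference at B3LYP-D3(BJ)/def2-SVP is kept as the estimate at B3LYP-D3(BJ)/def2-TZVP, with 1.0 kcal/mol either way covering eight cases out of ten; of the 101 ranked pairs the ranking survives in 60; one reaction energy alone shifts by 8.6 kcal/mol in the median, at least double the 0.4 kcal/mol of a difference; whether either level is right in itself, these counts do not say. Carried over unchanged, this pair's difference would be off by 1.2 kcal/mol, outside the 1.0 kcal/mol allowed; the ranking is the same both times: the 2-methoxyphenyl member lies lower at B3LYP-D3(BJ)/def2-SVP and at B3LYP-D3(BJ)/def2-TZVP.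

How often such an estimate holds was counted on some computed cases of the class; for further cases it may hold less often.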